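Start with the drawing, and note what is attached where: `C[N:1]1[C:9](=[O:4])[C:7](=O)[C:8](Cl)=[C:3]1c1ccc(Br)cc1>>C/[N:1]=[C:3](\c1ccc(Br)cc1)[C:8](Cl)=[C:7]=O.[C-:9]#[O+:4]`. The step drawn here, read from left to right, is a loss of carbon monoxide from a pyrrole-2,3-dione to an imidoylketene.

What do you see on the left? You see a five-membered ring made of N1, C9, C7, C8 and C3. N1 carries a methyl group and is bonded to C9 and C3. C9 bears the carbonyl oxygen O4. Its neighbour C7 bears a carbonyl oxygen of its own, which gives you two carbonyl carbons side by side. C8 carries chlorine, C3 carries the bromophenyl group, and these two carbons share the double bond of the ring.

What stands on the right? You find two molecules: an open chain that runs from N1 through C3 and C8 to C7, and carbon monoxide, made up of C9 and O4. Which bonds must break to get there? Two of them do, N1-C9 and C9-C7, and these are the two ring bonds at C9. What must you redraw in the chain? N1-C3 rises to a double bond, which gives N1 a double bond to C3 and a single bond to its methyl group. C8-C3 drops to a single bond. C7-C8 rises to a double bond, and C7 then has double bonds to both C8 and its oxygen. And in the small molecule? C9-O4 is double on the left and triple on the right, with a formal negative charge on C9 and a formal positive charge on O4.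

No structure was relaxed in a solvent model: each such model acts on the gas-phase geometries as they are; a barrier is counted from the reactant at its lowest located minimum; every barrier here is an electronic energy at B3LYP-D3(BJ)/def2-SVP. From the gas phase to a conductor-like polarizable continuum model of acetonitrile this step's barrier goes from 50.5 kcal/mol to 55.9 kcal/mol; that makes a shift of +5.4 kcal/mol. Among the steps counted for the class, 245 in all, the shifts centre on a median of +5.1 kcal/mol, with eight of ten inside +4.0 kcal/mol to +6.0 kcal/mol; this step is one of the counted; it lies within that span. With a further step of the class in view, add 5.1 kcal/mol to the value in the gas phase, and the result estimates that step's barrier in the conductor-like model of acetonitrile; the margin on that is 1.1 kcal/mol (so far does the span reach from its median); the margin is on the shift alone, not on how true the continuum model is. This step's barrier by the rule is 50.5 kcal/mol plus 5.1 kcal/mol, which is 55.6 kcal/mol; computed in the conductor-like model of acetonitrile, the barrier is 55.9 kcal/mol; the gap, 0.3 kcal/mol, lies inside the margin; the barrier in the gas phase, left as it is, lies 5.4 kcal/mol from the value computed in the conductor-like model of acetonitrile.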